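The reaction `CC(C)CC(C)(C)[S@H+:5][SiH2-:9]>>CC(C)CC(C)(C)[S:5][SiH3:9]` has three reacting atoms. S5 carries a formal positive charge and Si9 a formal negative charge, the two are bonded to each other on both sides of the arrow, and H5 starts on S5 and ends on Si9. Si9-H5 forms and S5-H5 breaks in the same step. Beside these atoms, Si9 holds two hydrogens and S5 holds one carbon substituent. That carbon has no hydrogen: it bears two methyl groups and a third group, and this third group is what varies. In the isobutyl member the reactant is `CC(C)CC(C)(C)[SH+:5][SiH2-:9]`; in the 4-bromophenyl member it is `CC(C)([SH+:5][SiH2-:9])c1ccc(Br)cc1`. The varied group stands on no reacting atom: it is attached to the carbon next to S5, two bonds away from S5, and the drawing leaves the bonds of that carbon as they are.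

Three questions are open. How high is the barrier in each member? How far have the bonds at H5 changed at the transition state? Where does each step end? The level is ωB97M-V/def2-TZVP//B3LYP-D3(BJ)/def2-SVP in the gas phase, the energies are given in electronic energy and a barrier is counted from the reactant at its lowest located minimum, unless something else is named. In the calculation, from the isobutyl member to the 4-bromophenyl member the barrier in electronic energy above the reactant at its lowest located minimum at ωB97M-V/def2-TZVP//B3LYP-D3(BJ)/def2-SVP in the gas phase goes down by 1.5 kcal/mol, from 22.1 kcal/mol to 20.6 kcal/mol.

Now the transition state of each member. Bond orders are Wiberg bond orders in the IAO basis, at B3LYP-D3(BJ)/def2-SVP. The varied group lies on the S5 side of the molecule. The bond to examine next is S5-H5, and then Si9-H5. How long is each at the saddle point, and what share of its change in bond order has each made? The two members are about the same in the Si9-H5 distance, the S5-H5 distance, the share of its change in bond order that Si9-H5 has made and the share of its change in bond order that S5-H5 has made, all at the transition state. Within each member, the two bonds can also be set against each other. At the transition state of the isobutyl member, Si9-H5 and S5-H5 are about equally far along, and Si9-H5 and S5-H5 are about equally far along at the transition state of the 4-bromophenyl member. Seen along the whole path, the transition state is central in both members.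

The question that remains concerns the end of the step, where the former H5 sits on Si9 in `CC(C)CC(C)(C)S[SiH3]` and in `CC(C)(S[SiH3])c1ccc(Br)cc1`. The reaction energy in electronic energy between the reactant and the product, each at its lowest located minimum at ωB97M-V/def2-TZVP//B3LYP-D3(BJ)/def2-SVP in the gas phase for the 4-bromophenyl member, -45.1 kcal/mol, is lower than that for the isobutyl member, -42.6 kcal/mol. The barrier comes up once again in a final comparison: the barrier in electronic energy above the reactant at its lowest located minimum at B3LYP-D3(BJ)/def2-SVP in the gas phase for the isobutyl member, 18.6 kcal/mol, and that for the 4-bromophenyl member, 17.7 kcal/mol, are about the same.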